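How does this step get from its two molecules to its product, `C[C:1](C)=[S+:5][O-:4].COC(=O)[C:7](OC(C)=O)=[CH2:2]>>COC(=O)[C@@:7]1(OC(C)=O)[O:4][S:5][C:1](C)(C)[CH2:2]1`, and how far apart do two kinds of calculation place its barrier?

Two bonds have to be made, C1-C2 and O4-C7. Of the other bonds in play, C1-S5 drops to a single bond, and C2-C7 drops to a single bond. The step drawn here, read from left to right, is a 1,3-dipolar cycloaddition of a sulfine (a thiocarbonyl oxide) to an alkene.

Let us go through the structures slowly. Take the sulfine, `C[C:1](C)=[S+:5][O-:4]`. Its carbon C1 carries two methyl groups and is double-bonded to S5. S5 carries a positive formal charge and bears O4, which carries a negative formal charge. The three atoms C1, S5 and O4 thus make a chain with a carbon at one end and an oxygen at the other.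

Now take the alkene, `[CH2:2]=[C:7](OC(C)=O)C(=O)OC`. It has a methylene end, C2, double-bonded to C7. C7 carries two further groups: an acetoxy group, joined through its oxygen, and a methyl ester group, joined through its carbonyl carbon.

The new bonds tie the ends of the chain to the alkene carbons: C1 bonds to the methylene end C2, and O4 bonds to C7, the carbon with the two groups. At the saddle point the reacting atoms C1, C2, C7, O4 and S5 form a ring of five atoms, and the arrangement is exo, with the methyl ester's carbonyl group s-cis to the C2-C7 double bond.

The product holds a new ring of five atoms, running from C7 through O4, S5, C1 and C2 back to C7. S5 and O4 are neutral as drawn, C1 keeps its two methyl groups, and C7 bears the acetoxy and ester groups as a stereocentre of one drawn configuration.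

Both barriers are electronic energies in the gas phase, counted from the separated molecules, on geometries from B3LYP-D3(BJ)/def2-SVP. 7.7 kcal/mol at B3LYP-D3(BJ)/def2-SVP, 17.6 kcal/mol at B3LYP-D3(BJ)/def2-TZVP: this step's barrier moves by +9.9 kcal/mol between the two. In its class, 423 steps computed alike, the same change comes to +9.3 kcal/mol in the median and to between +7.8 kcal/mol and +11.0 kcal/mol in eight of ten: this step lies inside that span. Add the class's median to a barrier at B3LYP-D3(BJ)/def2-SVP: in eight of ten or more of these steps the sum lay within 1.7 kcal/mol of the barrier at B3LYP-D3(BJ)/def2-TZVP; on a next step of the class allow for as much. Held against this step: the sum, 17.0 kcal/mol, lies 0.6 kcal/mol from the barrier at B3LYP-D3(BJ)/def2-TZVP, 17.6 kcal/mol: inside the allowance.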